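How high is the barrier of this step, and how far have the new bonds come at its transition state?

Let us take this slowly, and begin with what the forecaster could see, and what not. It had the structures, the bonds that change, the level and the medium, and it saw no number from the calculation. So we start where it started, with the step as drawn: `C[C:8]#[N+:2][CH2-:1].C/[CH:3]=[CH:4]\[N+](=O)[O-]>>C[C:8]1=[N:2][CH2:1][C@H:3](C)[C@@H:4]1[N+](=O)[O-]`.

The step drawn here, read from left to right, is a 1,3-dipolar cycloaddition of a nitrile ylide to an alkene.

Partner A is `[CH2-:1][N+:2]#[C:8]C`, which bears C1, N2 and C8, and partner B is `C/[CH:3]=[CH:4]\[N+](=O)[O-]`, which bears C3 and C4.

Read the drawing atom by atom. C1 is a methylene end with a formal negative charge, N2 carries a formal positive charge, and C8 bears a methyl group. In the other molecule, C3 bears a methyl group and C4 bears the nitro group. Two bonds form, C1-C3 and C8-C4, and the five-membered ring of the product closes. C4-C3, drawn double in partner B, drops to a single bond in the product, and N2-C8, drawn triple in partner A, drops to a double bond.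

From there the forecaster went on by reasoning alone. The forecaster reasoned that partner A would be rich in electrons, with its negative charge mainly on C1. It reasoned that conjugation would draw electron density out of C3 toward the nitro group. That should make C3 the electrophilic site of partner B. The forecaster concluded that C1 would attack C3. It judged the two partners to be well matched as donor and acceptor. It guessed a figure for the barrier above their complex from that match. It expected an early transition state, with a geometry still close to the separated partners. It guessed a tighter contact at C1-C3 than at C8-C4.

Now we turn to the calculation. The path runs in one stage, and the saddle point on that path has a single imaginary frequency of 227i cm-1.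

Take the forming bonds one at a time. The optimised structure has C1-C3 at 2.48 Å at the transition state. The forecast of 2.25 Å for C1-C3 came out 0.23 Å too short.

The second contact comes out as C8-C4 at 2.54 Å. The forecast of 2.90 Å for C8-C4 came out 0.36 Å too long.

For scale, the finished ring has C1-C3 at 1.55 Å at the product end of the path and C8-C4 at 1.53 Å.

Lengths are one measure of progress, and bond orders are another. Bond orders are Wiberg bond orders in the IAO basis and charges are IAO charges, at B3LYP-D3(BJ)/def2-SVP. The two forming bonds stand at C1-C3 with a bond order of 0.25 at the transition state and C8-C4 with a bond order of 0.13. Two bonds of partners A and B appear as C4-C3 with a bond order of 1.60 and C1-N2 with a bond order of 1.38.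

Next we can put those orders on a scale from start to finish. C1-C3 has made 24% of its change in bond order, and C8-C4 has made 12% of its change in bond order. The two forming bonds have made 18% of their change in bond order on average. Concerning the place of the saddle point along the path, the blind forecast that the transition state would be early holds: the transition state is early.

What about the electrons? Start with the frontier orbitals of the two partners. The gap from the HOMO of partner B to the LUMO of partner A at B3LYP-D3(BJ)/def2-SVP, 7.8 eV, is larger than the gap from the HOMO of partner A to the LUMO of partner B at B3LYP-D3(BJ)/def2-SVP, 2.9 eV. At the saddle point, partner A has given up 0.23 e of charge at the transition state, and partner B has taken up 0.23 e of charge at the transition state.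

Energies come next, and one convention has to be settled beforehand. Energies are given in electronic energy at ωB97M-V/def2-TZVP//B3LYP-D3(BJ)/def2-SVP in the gas phase and a barrier is counted from the complex of the two partners, unless something else is named.

Reaching the saddle point has a price for each molecule. The electronic distortion energy of partner A at B3LYP-D3(BJ)/def2-SVP in the gas phase, 11.2 kcal/mol, is larger than that of partner B, 3.4 kcal/mol. Set against that price stands an electronic interaction energy of -19.1 kcal/mol between the two distorted partners at the transition state at B3LYP-D3(BJ)/def2-SVP in the gas phase.

Across the whole step, the calculation gives a -74.6 kcal/mol reaction energy in electronic energy between the minima at the two ends of the path at ωB97M-V/def2-TZVP//B3LYP-D3(BJ)/def2-SVP in the gas phase.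

That leaves your first question, the climb itself, and the answer is a barrier of 4.4 kcal/mol in electronic energy above the complex of the two partners at ωB97M-V/def2-TZVP//B3LYP-D3(BJ)/def2-SVP in the gas phase. The blind forecast of 6.0 kcal/mol for the barrier in electronic energy above the complex of the two partners at ωB97M-V/def2-TZVP//B3LYP-D3(BJ)/def2-SVP in the gas phase came out 1.6 kcal/mol too high, which counts as a hit.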